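The forecaster saw the structures of the two sides, the bonds that change, the level and the medium. It saw no energy, no length and no bond order from the calculation. The step as drawn is `CC(C)(C)[C:8](/[CH:9]=[N:1]/C)=[N+:3]=[N-:5]>>CC(C)(C)[c:8]1[cH:9][n:1](C)[n:5][n:3]1`.

As drawn, from left to right, this step is a ring closure of an alpha-diazoimine to a 1,2,3-triazole.

What can be read off the drawing? On the left stands an open chain. C8 carries the tert-butyl group and is doubly bonded to N3, which is doubly bonded to the terminal N5. C8 is also joined to C9, and C9 is doubly bonded to N1, which carries a methyl group. N3 bears the formal positive charge and N5 the formal negative one. On the right the same atoms stand in a five-membered ring. N1-N5 is the one new bond, and it closes that ring. The bonds N1-C9, C9-C8 and N3-N5 stay between the same atoms.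

How high should the barrier be? The forecaster reasoned that the two ends of the chain were held only a few bonds apart, so the closure should come easily. It argued that the transition state should already gain some delocalization. The forecaster thought that the tert-butyl group would influence the barrier only mildly. It reasoned that the methyl group on N1 would lower the barrier a little. The imine would also have to rotate to bring N1 near N5, and the forecaster thought that part of this cost would enter the barrier.

And what should the transition state look like? The forecaster expected a strongly exothermic step. It reasoned that a large energetic payoff would make the system commit early. The two closing nitrogens were expected to be still well separated at that point. The forecaster concluded that the transition state would be early.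

Now the calculation. The optimised saddle point has a single imaginary frequency of 198i cm-1, and the path has a single stage.

The energies come next. The level is ωB97M-V/def2-TZVP//B3LYP-D3(BJ)/def2-SVP in the gas phase and the energies are given in electronic energy, unless something else is named; a barrier is counted from the reactant at its lowest located minimum. For the step as a whole the calculation has a -29.2 kcal/mol reaction energy in electronic energy between the separate, relaxed molecules of the two sides at ωB97M-V/def2-TZVP//B3LYP-D3(BJ)/def2-SVP in the gas phase.

How high is the climb? The ring closure has a barrier in electronic energy above the reactant at its lowest located minimum at ωB97M-V/def2-TZVP//B3LYP-D3(BJ)/def2-SVP in the gas phase that comes to 10.3 kcal/mol. The blind forecast of 12.0 kcal/mol for the barrier in electronic energy above the reactant at its lowest located minimum at ωB97M-V/def2-TZVP//B3LYP-D3(BJ)/def2-SVP in the gas phase came out 1.7 kcal/mol too high, which counts as a hit.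

How far apart are the closing nitrogens? For the new bond the calculation has N1-N5 measuring 1.34 Å at the product end of the path and N1-N5 measuring 2.27 Å at the transition state. The forecast of 2.20 Å for N1-N5 came out 0.07 Å too short, which counts as a hit.

How far have the bonds come? The charges are IAO charges and the bond orders are of Wiberg's kind, in the IAO basis, at B3LYP-D3(BJ)/def2-SVP. Among the ring atoms the calculation has an N1-N5 bond order of 0.32 at the transition state and a C9-C8 bond order of 1.18. The same structure has an N1-C9 bond order of 1.73 and an N3-N5 bond order of 2.18. N1-N5 has made 21% of its change in bond order. As for the place of the saddle point along the path, the blind forecast that the transition state would be early holds: the transition state is early.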